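The reactant `[CH2:5]=[CH:4]/[CH:1]=[CH:7]\[C:3](=[CH2:8])N(C)C(C)=O` is an open chain of six carbon atoms, C8, C3, C7, C1, C4 and C5, that carries three double bonds as drawn: C3-C8, C1-C7 and C5-C4. The chain atom C3 bears the nitrogen atom of an amide group, and this nitrogen holds a methyl group and an acetyl group. C8 and C5 are the two methylene ends, and C7, C1 and C4 each carry one hydrogen atom. The middle double bond has its two chain substituents on the same side, as the drawing of the reactant indicates. In the product `CC(=O)N(C)[C:3]1=[CH:7][CH:1]=[CH:4][CH2:5][CH2:8]1` the two ends are joined, so a six-membered carbon ring has closed. C5-C8 forms as the one new bond. C5-C4 drops to a single bond, C1-C7 drops to a single bond, and C3-C8 drops to a single bond. C4-C1 rises to a double bond, and C7-C3 rises to a double bond. The amide nitrogen stays on C3, which is a ring atom of the product and part of one of its two double bonds. No atom leaves and none is added; the step is an isomerisation within one molecule.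

The saddle point and the minima on both sides were optimised at B3LYP-D3(BJ)/def2-SVP in the gas phase, and each of the other levels is a single point on those geometries. How high is the barrier of this ring closure, and by how much does the number differ when the level is exchanged? The convention comes before any value: barriers are counted from the reactant at its lowest located minimum; unless something else is named they are given in electronic energy, in the gas phase, at B3LYP-D3(BJ)/def2-SVP.

The shifts are taken one level after another. Set against B3LYP-D3(BJ)/def2-SVP, B3LYP/6-31G(d)//B3LYP-D3(BJ)/def2-SVP moves the barrier, counted from the reactant at its lowest located minimum, by 0.8 kcal/mol, which counts as about the same, both in electronic energy in the gas phase. Set against B3LYP-D3(BJ)/def2-SVP, M06-2X/def2-TZVP//B3LYP-D3(BJ)/def2-SVP raises the barrier, counted from the reactant at its lowest located minimum, by 2.4 kcal/mol, both in electronic energy in the gas phase. With the next level, set against B3LYP-D3(BJ)/def2-SVP, ωB97X-D/def2-SVP//B3LYP-D3(BJ)/def2-SVP raises the barrier, counted from the reactant at its lowest located minimum, by 1.5 kcal/mol, both in electronic energy in the gas phase. Set against B3LYP-D3(BJ)/def2-SVP, ωB97X-D/def2-TZVP//B3LYP-D3(BJ)/def2-SVP raises the barrier, counted from the reactant at its lowest located minimum, by 2.5 kcal/mol, both in electronic energy in the gas phase.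

The barriers themselves stand in the same order of levels: on the geometries optimised at B3LYP-D3(BJ)/def2-SVP, the saddle point's and those of the minima on both sides, the barrier in electronic energy above the reactant at its lowest located minimum in the gas phase comes to 25.3 kcal/mol at B3LYP-D3(BJ)/def2-SVP, 26.1 kcal/mol at B3LYP/6-31G(d), 27.7 kcal/mol at M06-2X/def2-TZVP, 26.8 kcal/mol at ωB97X-D/def2-SVP and 27.8 kcal/mol at ωB97X-D/def2-TZVP.

What does the ring closure release at these same levels? For the geometry's own level the calculation finds a reaction energy of -18.5 kcal/mol in electronic energy between the separate, relaxed molecules of the two sides at B3LYP-D3(BJ)/def2-SVP in the gas phase. Next comes a reaction energy of -18.7 kcal/mol in electronic energy between the separate, relaxed molecules of the two sides at B3LYP/6-31G(d)//B3LYP-D3(BJ)/def2-SVP in the gas phase. The third level has a reaction energy of -19.1 kcal/mol in electronic energy between the separate, relaxed molecules of the two sides at M06-2X/def2-TZVP//B3LYP-D3(BJ)/def2-SVP in the gas phase. The fourth level yields a reaction energy of -23.6 kcal/mol in electronic energy between the separate, relaxed molecules of the two sides at ωB97X-D/def2-SVP//B3LYP-D3(BJ)/def2-SVP in the gas phase. The series closes with a reaction energy of -20.6 kcal/mol in electronic energy between the separate, relaxed molecules of the two sides at ωB97X-D/def2-TZVP//B3LYP-D3(BJ)/def2-SVP in the gas phase.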